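`N#Cc1cccc([C:4]2=[C:10](Cl)[C:6](=[O:7])[C:1](=[O:8])[O:2]2)c1`

Start with the ring. C4 carries the cyanophenyl group, C10 next to it carries the chlorine, and C6 and C1 are neighbouring carbonyl carbons bearing O7 and O8. O2 links C1 back to C4. The ring as drawn has five atoms. The reaction as drawn is `N#Cc1cccc([C:4]2=[C:10](Cl)[C:6](=[O:7])[C:1](=[O:8])[O:2]2)c1>>N#Cc1cccc([C:4]([C:10](Cl)=[C:6]=[O:7])=[O:2])c1.[C-:1]#[O+:8]`.

The step drawn here, read from left to right, is a loss of carbon monoxide from a furan-2,3-dione to an alpha-oxoketene.

Both ring bonds at C1, O2-C1 and C1-C6, break, and C1 leaves with O8 as carbon monoxide. In the open chain, O2-C4 rises to a double bond and C6-C10 rises to a double bond, while C10-C4 drops to a single bond.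

The forecaster reasoned that two bonds must stretch before the new double bonds are in place. It thought this stretching would set the height of the climb. The forecaster argued that two ring bonds are traded for the triple bond of carbon monoxide and a conjugated chain. It reasoned that cumulated double bonds are less stable, so the step should cost energy on balance.

Now for the climb itself. Barriers are counted from the reactant at its lowest located minimum; unless something else is named they are given in electronic energy, in the gas phase, at ωB97M-V/def2-TZVP//B3LYP-D3(BJ)/def2-SVP. The calculation gives a barrier of 31.9 kcal/mol in electronic energy above the reactant at its lowest located minimum at ωB97M-V/def2-TZVP//B3LYP-D3(BJ)/def2-SVP in the gas phase. On the height of that climb, the blind forecast of 33.0 kcal/mol for the barrier in electronic energy above the reactant at its lowest located minimum at ωB97M-V/def2-TZVP//B3LYP-D3(BJ)/def2-SVP in the gas phase lies 1.1 kcal/mol over the calculated value and counts as a hit.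

Zero-point energy is the energy of vibration that a molecule holds even in its lowest state. With that term included, the step shows a barrier of 28.9 kcal/mol in electronic energy with zero-point energy above the reactant at its lowest located minimum at ωB97M-V/def2-TZVP//B3LYP-D3(BJ)/def2-SVP in the gas phase. Enthalpy brings a barrier of 29.7 kcal/mol in enthalpy above the reactant at its lowest located minimum at ωB97M-V/def2-TZVP//B3LYP-D3(BJ)/def2-SVP in the gas phase. Free energy brings a barrier of 27.7 kcal/mol in free energy (harmonic, 1 atm) above the reactant at its lowest located minimum at ωB97M-V/def2-TZVP//B3LYP-D3(BJ)/def2-SVP in the gas phase. The low-mode treatment then brings a barrier of 28.1 kcal/mol in free energy (low modes after Grimme, 1 atm) above the reactant at its lowest located minimum at ωB97M-V/def2-TZVP//B3LYP-D3(BJ)/def2-SVP in the gas phase. With the standard state changed, the pair becomes a barrier of 27.7 kcal/mol in free energy (harmonic, 1 M) above the reactant at its lowest located minimum at ωB97M-V/def2-TZVP//B3LYP-D3(BJ)/def2-SVP in the gas phase and a barrier of 28.1 kcal/mol in free energy (low modes after Grimme, 1 M) above the reactant at its lowest located minimum at ωB97M-V/def2-TZVP//B3LYP-D3(BJ)/def2-SVP in the gas phase.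

Next, hold the structures still and change the functional and basis set. Keeping the structures of the saddle point and of the minima on both sides as B3LYP-D3(BJ)/def2-SVP gave them, the barrier in electronic energy above the reactant at its lowest located minimum in the gas phase is 34.1 kcal/mol at B3LYP-D3(BJ)/def2-SVP, 33.5 kcal/mol at M06-2X/def2-TZVP, 38.2 kcal/mol at PBE0-D3(BJ)/def2-TZVP, 33.4 kcal/mol at ωB97X-D/6-311+G(d,p) and 31.9 kcal/mol at ωB97M-V/def2-TZVP. Taken singly, set against B3LYP-D3(BJ)/def2-SVP, M06-2X/def2-TZVP//B3LYP-D3(BJ)/def2-SVP moves the barrier, counted from the reactant at its lowest located minimum, by 0.5 kcal/mol, which counts as about the same, both in electronic energy in the gas phase. Next, set against B3LYP-D3(BJ)/def2-SVP, PBE0-D3(BJ)/def2-TZVP//B3LYP-D3(BJ)/def2-SVP raises the barrier, counted from the reactant at its lowest located minimum, by 4.2 kcal/mol, both in electronic energy in the gas phase. Then, set against B3LYP-D3(BJ)/def2-SVP, ωB97X-D/6-311+G(d,p)//B3LYP-D3(BJ)/def2-SVP moves the barrier, counted from the reactant at its lowest located minimum, by 0.7 kcal/mol, which counts as about the same, both in electronic energy in the gas phase.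

Continuum solvent models come last. For the first solvent, going from the gas phase to a conductor-like polarizable continuum model of toluene at B3LYP-D3(BJ)/def2-SVP, in electronic energy, raises the barrier, counted from the reactant at its lowest located minimum, by 1.5 kcal/mol, and going from the gas phase to the SMD (solvation model based on density) continuum model of toluene at B3LYP-D3(BJ)/def2-SVP, in electronic energy, raises the barrier, counted from the reactant at its lowest located minimum, by 2.6 kcal/mol. For the second solvent, going from the gas phase to a conductor-like polarizable continuum model of acetonitrile at B3LYP-D3(BJ)/def2-SVP, in electronic energy, raises the barrier, counted from the reactant at its lowest located minimum, by 2.8 kcal/mol, and going from the gas phase to the SMD (solvation model based on density) continuum model of acetonitrile at B3LYP-D3(BJ)/def2-SVP, in electronic energy, raises the barrier, counted from the reactant at its lowest located minimum, by 4.1 kcal/mol.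

That leaves where the step leads. The path ends on a reaction energy in electronic energy between the minima at the two ends of the path at ωB97M-V/def2-TZVP//B3LYP-D3(BJ)/def2-SVP in the gas phase that comes to 17.2 kcal/mol. The geometry's own method has a reaction energy in electronic energy between the minima at the two ends of the path at B3LYP-D3(BJ)/def2-SVP in the gas phase that comes to 24.7 kcal/mol. The step also has a reaction energy in electronic energy between the separate, relaxed molecules of the two sides at ωB97M-V/def2-TZVP//B3LYP-D3(BJ)/def2-SVP in the gas phase that comes to 19.3 kcal/mol. The blind forecast of 9.0 kcal/mol for the reaction energy in electronic energy between the separate, relaxed molecules of the two sides at ωB97M-V/def2-TZVP//B3LYP-D3(BJ)/def2-SVP in the gas phase lies 10.3 kcal/mol under the calculated value.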